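`O=C[C@H]1[C@H](c2ccccc2)[C@@H:6]2[CH:2]=[CH:9][C@H:7]1[C:1](=O)[O:4]2`

Let us start with what sits on the reacting atoms, as drawn on the board. C6 carries the oxygen O4 and stands next to the ring carbon with the phenyl group. C7 carries the carbonyl carbon C1 and stands next to the ring carbon with the aldehyde group. C1 is joined to O4, so these two atoms bridge C6 and C7 across a six-membered carbon ring. The remaining link between C6 and C7 runs through C2 and C9, which share a double bond.

We write the step as `O=C[C@H]1[C@H](c2ccccc2)[C@@H:6]2[CH:2]=[CH:9][C@H:7]1[C:1](=O)[O:4]2>>O=[C:1]=[O:4].O=C[C@H]1[C@H](c2ccccc2)[CH:6]=[CH:2][CH:9]=[CH:7]1`.

The step drawn here, read from left to right, is a retro-Diels-Alder loss of carbon dioxide from the bicyclic adduct of a 2-pyrone and an alkene.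

Two bonds break, C7-C1 and C6-O4. C7-C9 rises to a double bond, and C2-C6 rises to a double bond. C9-C2 drops to a single bond, and O4-C1 rises to a double bond in the carbon dioxide.

What would we expect from these structures alone? The forecaster reasoned that six electrons would reorganize in a cyclic array, and that a single transition state should carry both bonds along. The forecaster expected C6-O4 to run ahead of C7-C1. The forecaster reasoned that a lactone carbon-oxygen bond would be the weaker of the two, and that the alkene could delocalize a partial cation at C6. The forecaster argued that breaking C7-C1 first would leave charge on a carbon with no comparable stabilization, a mistaken premise, since C7 is allylic to the same double bond as C6. The forecaster pictured a transition state neither early nor late. The forecaster judged the height of the barrier from the release of a very stable triatomic molecule and the gain of diene conjugation.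

Now we walk the path, and we need two conventions on the board. Unless something else is named, an energy here is an electronic energy at B3LYP-D3(BJ)/def2-SVP in the gas phase, and a barrier is counted from the minimum at the reactant end of the path. The bond orders are of Wiberg's kind, in the IAO basis and the charges are IAO charges.

Where does the transition state lie? The transition state lies at 52% of the stretch of the path in which the bonds change. With our eyes on C7-C1 and C6-O4, at 52% of the stretch of the path in which the bonds change the electronic energy at B3LYP-D3(BJ)/def2-SVP in the gas phase is 30.5 kcal/mol above the minimum at the reactant end of the path, with C7-C1 at 1.78 Å (bond order 0.60), C6-O4 at 2.20 Å (0.26).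

How high is that climb? In the calculation it comes to a 37.6 kcal/mol barrier in electronic energy above the minimum at the reactant end of the path at ωB97M-V/def2-TZVP//B3LYP-D3(BJ)/def2-SVP in the gas phase. Beside it stands a 30.5 kcal/mol barrier in electronic energy above the minimum at the reactant end of the path at B3LYP-D3(BJ)/def2-SVP in the gas phase. The blind forecast of 32.0 kcal/mol for the barrier in electronic energy above the minimum at the reactant end of the path at B3LYP-D3(BJ)/def2-SVP in the gas phase came out 1.5 kcal/mol too high, which counts as a hit.

As to its position on the way, the blind forecast that the transition state would be central holds: the two breaking bonds have made 53% of their change in bond order at the transition state, on average: by that measure (under 40% early, over 60% late) it is central; where it lies on the way, in per cent of the stretch, is another measure.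

Do C6-O4 and C7-C1 change together or one after the other? The blind forecast that C6-O4 would change before C7-C1 along the path holds: along the path C6-O4 changes before C7-C1. C6-O4 reaches half of its change at 38% of the stretch of the path in which the bonds change, and C7-C1 reaches half of its change at 61% of that stretch. The blind forecast that the path would run in one stage holds: along the path the bonds change in one stage.

Then we look again at C7-C1 and C6-O4, and at 96% of the stretch of the path in which the bonds change the electronic energy at B3LYP-D3(BJ)/def2-SVP in the gas phase is 11.4 kcal/mol above the minimum at the reactant end of the path, with C7-C1 at 2.34 Å (bond order 0.10), C6-O4 at 2.48 Å (0.02).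

At 96% of that stretch the path is not yet at its end: the energy there lies 20.8 kcal/mol above the minimum at the product end of the path. The step as drawn has a reaction energy in electronic energy between the minima at the two ends of the path at B3LYP-D3(BJ)/def2-SVP in the gas phase that comes to -9.4 kcal/mol.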